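Put yourself in the forecaster's chair: it could see the drawing and the list of bonds that change, and it could see no number from the calculation. Here is the drawing: `c1cc([C:5](=[O:8])[SiH3:7])ccn1>>c1cc([C:5][O:8][SiH3:7])ccn1`. As drawn, from left to right, this step is a 1,2-shift of silicon from carbon to oxygen in an acylsilane.

Read the left side the way a chemist reads any structure. C5 is a carbonyl carbon joined to O8, to Si7 and to a six-membered ring that holds one nitrogen. Si7 carries three hydrogens besides its bond to C5. On the right, Si7 is bonded to O8, and C5 is left with two bonds, one to the ring and one to O8. Si7-O8 forms, Si7-C5 breaks, and C5-O8 drops to a single bond.

The forecaster pictured the silicon bonded to both C5 and O8 at the saddle point. It judged the step to be uphill. It reasoned that the transition state should therefore look like the product. The Si7-O8 bond should be well developed by then, and the Si7-C5 bond should be substantially broken. The forecaster concluded that the transition state would be late. It guessed one figure for the barrier and one for each of those two bond lengths.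

Now to the structure at the top of the path. The optimised saddle point has a single imaginary frequency of 139i cm-1. Of the stretching of the two forming and breaking bonds in the imaginary mode, Si7-C5 makes up 70%.

Take the carbon that the silicon leaves. Its old bond to silicon shows Si7-C5 at 1.95 Å at the reactant end of the path and Si7-C5 at 2.06 Å at the transition state. The forecast of 2.30 Å for Si7-C5 came out 0.24 Å too long.

The oxygen that receives the silicon comes next. For the new bond the calculation has Si7-O8 at 1.73 Å at the product end of the path and Si7-O8 at 1.83 Å at the transition state. The forecast of 1.90 Å for Si7-O8 came out 0.07 Å too long, which counts as a hit.

Lengths are one way to follow the bonds, and the electrons are another. By bond order is meant the Wiberg bond order in the IAO basis, by charge the IAO charge, at B3LYP-D3(BJ)/def2-SVP. Silicon, the atom that moves, goes with Si7 with a charge of 0.54 e at the reactant end of the path and Si7 with a charge of 0.81 e at the transition state. The carbon it leaves has C5 with a charge of 0.13 e at the reactant end of the path and C5 with a charge of 0.03 e at the transition state. The oxygen it moves to has O8 with a charge of -0.37 e at the reactant end of the path and O8 with a charge of -0.46 e at the transition state.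

How far have the bonds come at the top? The saddle point shows a bond order of 0.45 for Si7-O8, a bond order of 0.48 for Si7-C5 and a bond order of 1.55 for C5-O8. Si7-O8 has covered 63% of the way to its product bond order, and Si7-C5 has covered 51% of the way to its product bond order. The two forming and breaking bonds have made 57% of their change in bond order on average. The blind forecast that the transition state would be late does not hold: this is a central transition state.

Now to the energies. What follows is electronic energy at B3LYP-D3(BJ)/def2-TZVP on geometries from B3LYP-D3(BJ)/def2-SVP in the gas phase wherever nothing else is named, with each barrier counted from the reactant at its lowest located minimum. Between the two sides of the drawing stands a 29.7 kcal/mol reaction energy in electronic energy between the separate, relaxed molecules of the two sides at B3LYP-D3(BJ)/def2-TZVP//B3LYP-D3(BJ)/def2-SVP in the gas phase.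

The barrier was also tried in two surroundings. Going from the gas phase to a conductor-like polarizable continuum model of acetonitrile at B3LYP-D3(BJ)/def2-SVP, in electronic energy, raises the barrier, counted from the reactant at its lowest located minimum, by 1.1 kcal/mol. Going from the gas phase to a conductor-like polarizable continuum model of toluene at B3LYP-D3(BJ)/def2-SVP, in electronic energy, moves the barrier, counted from the reactant at its lowest located minimum, by 0.6 kcal/mol, which counts as about the same.

That leaves the height of the pass itself, taken across five treatments of the same structures. The barrier in electronic energy above the reactant at its lowest located minimum in the gas phase, always with the saddle point and the minima on both sides as optimised at B3LYP-D3(BJ)/def2-SVP, comes to 36.5 kcal/mol at B3LYP-D3(BJ)/def2-SVP, 32.2 kcal/mol at M06-2X/6-31G(d), 29.9 kcal/mol at M06-2X/def2-TZVP, 32.5 kcal/mol at ωB97X-D/def2-TZVP and 32.9 kcal/mol at B3LYP-D3(BJ)/def2-TZVP. The blind forecast of 28.0 kcal/mol for the barrier in electronic energy above the reactant at its lowest located minimum at B3LYP-D3(BJ)/def2-TZVP//B3LYP-D3(BJ)/def2-SVP in the gas phase came out 4.9 kcal/mol too low.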